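The bonds to be made in `C/[N+:8]([CH2-:4])=[CH:1]/C#N.C[C:7](C=O)=[CH2:2]>>C[N:8]1[CH2:4][C@:7](C)(C=O)[CH2:2][C@@H:1]1C#N` are C1-C2 and C4-C7; C1-N8 and C2-C7 drop to single bonds, and no bond breaks as drawn. As drawn, from left to right, this step is a 1,3-dipolar cycloaddition of an azomethine ylide to an alkene. The ylide, `C/[N+:8]([CH2-:4])=[CH:1]/C#N`, offers a chain of three heavy atoms: C4, N8 and C1. C4 is a methylene carbon with a formal negative charge. N8 carries the formal positive charge, a methyl group and a double bond to C1. C1 holds one hydrogen and the cyano group. The two ends of this chain are therefore unlike, with two hydrogens on one end and a hydrogen and a cyano group on the other. The alkene, `C[C:7](C=O)=[CH2:2]`, has its double bond between C2 and C7. C2 is a terminal methylene carbon with two hydrogens, whereas C7 carries a methyl group and a formyl group and has no hydrogen. This step joins the methylene end of the ylide, C4, to the substituted alkene carbon, C7, and joins the cyano-bearing C1 to the methylene carbon C2. The cyano group, the formyl group and both methyl groups keep all their own bonds as drawn. The product, `C[N:8]1[CH2:4][C@:7](C)(C=O)[CH2:2][C@@H:1]1C#N`, has a new five-membered ring made of N8, C4, C7, C2 and C1, and the formal charges are gone. N8 is a neutral tertiary amine nitrogen, C7 is a quaternary stereocentre bearing the methyl and formyl groups, and C1 is a stereocentre bearing a hydrogen and the cyano group. The transition state of this step is exo, with the formyl group s-trans to the reacting C2-C7 double bond. Geometries from B3LYP-D3(BJ)/def2-SVP; on them electronic energies in the gas phase, barriers from the complex of the two partners. Counted from the separated molecules this step's barrier at M06-2X/def2-TZVP is 0.7 kcal/mol: the two first bind to a complex 7.1 kcal/mol below them, and it is from that complex that the climb to the saddle point starts; so the barriers here count from it. The barrier of this step: 7.8 kcal/mol at M06-2X/def2-TZVP; 7.1 kcal/mol at ωB97M-V/def2-TZVP; the move, -0.7 kcal/mol. Its class, 308 steps computed alike, has a median of -0.3 kcal/mol for that change, with eight of ten from -0.6 kcal/mol to +0.2 kcal/mol: this step lies under the lower end of that span. A small median move, -0.3 kcal/mol: what counts on a next step of this class computed alike is the allowance, 0.5 kcal/mol around the barrier at M06-2X/def2-TZVP with the median added: it held in eight of ten or more of these steps. This step's own sum, 7.5 kcal/mol, misses its barrier at ωB97M-V/def2-TZVP by 0.4 kcal/mol: within the allowance; that allowance is the span's longer side: a step can lie beyond the nearer end of the span and within the allowance; with nothing added the two barriers lie 0.7 kcal/mol apart; this step is one of the 308 steps counted.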